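`N#Cc1ccc(OCCCN2CCC([C@@:6](O)(c3ccccc3)[CH:4]3[CH2:3][CH2:7][CH2:2][CH2:1][CH2:5]3)CC2)cc1`

This molecule strings its rings along a chain: a benzene ring carrying a cyano group is joined through an oxygen and a propyl chain to the nitrogen of a piperidine ring, and the piperidine carbon opposite that nitrogen bonds to C6, which also holds a hydroxyl, a phenyl ring and a cyclohexane ring. Here it is: `N#Cc1ccc(OCCCN2CCC([C@@:6](O)(c3ccccc3)[CH:4]3[CH2:3][CH2:7][CH2:2][CH2:1][CH2:5]3)CC2)cc1`

You asked what it costs the cyclohexane ring at C6 to move. No bond forms or breaks: this is a cyclohexane ring leaving its chair. Read the moving atoms around that ring as C4-C3-C7-C2-C1-C5, with C5 bonded back to C4, and C4 as the ring carbon attached to C6. The neural network potential OrbMol v2 supplied both geometries and energies.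

The forecaster began from plain cyclohexane, whose climb passes through a form with torsions around part of the ring forced toward eclipsing, and whose twist-boat settles well above the chair. The question then became what the group on C4 added, a fully substituted carbinol carbon bearing a hydroxyl, a phenyl and a piperidine ring. That group already pressed on ring hydrogens at C3 and C5, and flattening near C4 would have pushed it harder against them. The forecaster reasoned, however, that the ring could do its flattening at the far end, around C7, C2 and C1, leaving C4 much as it was, and judged that the barrier would climb only a little above the parent's. In the twist-boat, the forecaster thought, C6 could take a pseudo-equatorial site clear of flagpole contacts, while the phenyl and piperidine rings turned to relieve old crowding and offset the new. The hydroxyl and the distant cyanophenoxy propyl chain were taken as spectators. The forecaster therefore settled on values near the parent's, with the barrier a little up and the end point about unchanged.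

Now turn to the calculation, and keep your eye on C4-C6 and on the ring carbons at the far end. The potential mimics ωB97M-V/def2-TZVPD. C6 on C4 is equatorial in the starting chair. From the chair the ring passes to a twist-boat. The total pucker of the ring moves from 0.58 Å through 0.61 Å at the top to 0.80 Å. The scale is gas-phase electronic energy, from the starting form. The ring faces a climb of 11.2 kcal/mol to the saddle point. A single initial conformer stands behind the barrier. The guess for the barrier, 11.0 kcal/mol, ended up 0.2 kcal/mol too low. Counted from the start, the final form is 5.9 kcal/mol higher. That leaves 5.3 kcal/mol for the reverse step. The guess of 6.0 kcal/mol for end minus start came out 0.1 kcal/mol too high. The inverted chair lies beyond this step and was not computed.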